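What sits at the reacting atoms? You can read that straight off the drawing: `Brc1ccc(S[C:7]([O:3][CH2:4][CH:8]=[CH2:5])=[S:1])cc1>>Brc1ccc(S[C:7](=[O:3])[S:1][CH2:5][CH:8]=[CH2:4])cc1`. As drawn, from left to right, this step is a [3,3] rearrangement of an O-allylic thiono compound to the S-allylic thiolo compound, drawn as one step. Start with the left side, `[CH2:5]=[CH:8][CH2:4][O:3][C:7](=[S:1])Sc1ccc(Br)cc1`. Its C7 carries three heteroatoms: S1 through a double bond, O3 through a single bond, and a further sulfur that links C7 to a benzene ring with bromine para to that sulfur. What does O3 carry? It carries the allyl chain, starting at the methylene carbon C4, then C8 with its one hydrogen, then the terminal methylene C5, double-bonded to C8. Only hydrogen sits on these three carbons beyond the chain itself. Now take the right side, `[CH2:4]=[CH:8][CH2:5][S:1][C:7](=[O:3])Sc1ccc(Br)cc1`. Here C7 has its double bond to O3 and a single bond to S1, alongside the sulfur of the bromophenyl group. S1 carries the allyl chain, attached through C5, and C4 is the terminal methylene. Which bond is new on the product side? S1-C5 forms. Which one is gone? O3-C4 breaks. Within the drawing, C7-O3 rises to a double bond, S1-C7 drops to a single bond, C4-C8 rises to a double bond, and C8-C5 drops to a single bond. The geometries come from B3LYP-D3(BJ)/def2-SVP and stay the same at both levels; reaction energies are differences between the reactant and the product, each at its lowest located minimum; the energies are electronic, in the gas phase. The reaction energy of this step is -12.1 kcal/mol at M06-2X/def2-TZVP, -13.1 kcal/mol at ωB97M-V/def2-TZVP; that is a shift of -1.0 kcal/mol. Among the 344 steps counted for this class, the shift has its median at -1.4 kcal/mol; -1.8 kcal/mol to -1.1 kcal/mol holds eight of ten; this step, one of those counted, lies over that span. Given a further step of the class, the reaction energy at ωB97M-V/def2-TZVP is estimated as the one at M06-2X/def2-TZVP less 1.4 kcal/mol, give or take 0.4 kcal/mol (how far that span reaches from its median); what the margin covers is the shift's spread among the counted steps, not the error of either level. This step by the rule: -12.1 kcal/mol less 1.4 kcal/mol comes to -13.5 kcal/mol, against -13.1 kcal/mol at ωB97M-V/def2-TZVP; the difference, 0.4 kcal/mol, is inside the margin; since the margin is the span's longer side, a step beyond the end nearer the median can still lie inside it.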